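Same two starting molecules, two ways to join them: that is the whole fork here. On one side sits `C/N=[N+](\C)[N-]C(=O)C(F)(F)F`, a chain of three nitrogens, and on the other the terminal alkyne `C#CC1CC1`. With labels, the chain reads `C/[N:8]=[N+:1](\C)[N-:3]C(=O)C(F)(F)F` and the alkyne `C1CC1[C:2]#[CH:7]`. N1 stands in the middle of the chain and carries a methyl group and the formal plus charge. N8, at one end, carries the other methyl group and is double-bonded to N1. N3, at the other end, carries the formal minus charge and the trifluoroacetyl group. On the alkyne, C2 holds the cyclopropyl ring and C7 holds the hydrogen.

Both end nitrogens bond to the alkyne, each to one carbon. The product ring has five atoms: N8, N1, N3 and the two alkyne carbons. For a synthetic chemist the question is simple: which nitrogen ends up on which carbon?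

On path 2, N8-C2 forms and N3-C7 forms, giving `C[N:8]1[C:2](C2CC2)=[CH:7][N:3](C(=O)C(F)(F)F)[N:1]1C`. On path 1 the pairing is swapped: N8-C7 forms and N3-C2 forms, giving `C[N:8]1[CH:7]=[C:2](C2CC2)[N:3](C(=O)C(F)(F)F)[N:1]1C`. In both products N8-N1 drops to a single bond, and the triple bond between C2 and C7 ends as a double bond. Written out, path 2 is `C/[N:8]=[N+:1](\C)[N-:3]C(=O)C(F)(F)F.C1CC1[C:2]#[CH:7]>>C[N:8]1[N:1](C)[N:3](C(=O)C(F)(F)F)[CH:7]=[C:2]1C1CC1` and path 1 is `C/[N:8]=[N+:1](\C)[N-:3]C(=O)C(F)(F)F.C1CC1[C:2]#[CH:7]>>C[N:8]1[N:1](C)[N:3](C(=O)C(F)(F)F)[C:2](C2CC2)=[CH:7]1`.

The open questions are plain ones. How far have the new bonds come at each transition state? Do the two new bonds of one path keep pace with each other? How high is each barrier, and does either path stand clear of the other? What do the two reaction energies look like?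

Start with path 2, where C2, the carbon with the cyclopropyl ring, meets N8, and C7, the carbon with the hydrogen, meets N3. N8-C2 at the transition state of path 2, 2.15 Å, and N3-C7, 2.16 Å, are about the same. Length is one measure of a forming bond, and bond order is another: by bond order is meant the Wiberg bond order in the IAO basis, at B3LYP-D3(BJ)/def2-SVP. On that count, N8-C2 stands at 30% of its change in bond order at the transition state of path 2, and N3-C7 stands at 30% of its change in bond order.

Turn now to path 1, where the reacting atoms at the transition state form a ring of five atoms. Here N8 meets C7 and N3 meets C2. N8-C7 at the transition state of path 1, 2.04 Å, is shorter than N3-C2, 2.31 Å. In bond order, N8-C7 stands at 35% of its change in bond order at the transition state of path 1, and N3-C2 stands at 25% of its change in bond order.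

Now the height of each path. Energies are given in electronic energy at ωB97M-V/def2-TZVP//B3LYP-D3(BJ)/def2-SVP in the gas phase, unless something else is named, and a barrier is counted from the separated molecules. Set side by side, the barrier in electronic energy above the separated molecules at ωB97M-V/def2-TZVP//B3LYP-D3(BJ)/def2-SVP in the gas phase on path 2, 12.8 kcal/mol, and that on path 1, 12.3 kcal/mol, are about the same. Put as a gap, the barrier in electronic energy above the separated molecules at ωB97M-V/def2-TZVP//B3LYP-D3(BJ)/def2-SVP in the gas phase of path 1 and that of path 2 lie 0.5 kcal/mol apart, which counts as about the same. Does either path stand clear? Path 1 and path 2 lie too close to name a winner.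

What, then, sets the two transition states apart? Start with the balance between the new bonds. N8-C2 and N3-C7 are about equally far along at the transition state of path 2. Where does each transition state stand between the starting molecules and the ring? The transition state is early in both paths.

Then the two ring products, which hold the same atoms in a different order around the ring. The reaction energy in electronic energy between the separate, relaxed molecules of the two sides at ωB97M-V/def2-TZVP//B3LYP-D3(BJ)/def2-SVP in the gas phase on path 2, -63.5 kcal/mol, is lower than that on path 1, -62.0 kcal/mol.

And the barriers from the calculation that produced the structures themselves? The barrier in electronic energy above the separated molecules at B3LYP-D3(BJ)/def2-SVP in the gas phase on path 2, 6.4 kcal/mol, and that on path 1, 5.6 kcal/mol, are about the same.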